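In `C=CC[N+:8](=[CH2:6])[O-:4].N#C[C:9](C#N)=[CH2:1]>>C=CC[N:8]1[CH2:6][C:9](C#N)(C#N)[CH2:1][O:4]1`, which bonds have to be made and broken, and what should I allow for when the barrier of this step is quoted from two kinds of calculation?

The step drawn here, read from left to right, is a 1,3-dipolar cycloaddition of a nitrone to an alkene.

Two bonds have to be made. C6-C9 forms between the methylene carbon of the nitrone and the alkene carbon that carries the cyano groups, and O4-C1 forms between the nitrone oxygen and the methylene carbon of the alkene. Nothing is broken outright. C6-N8 drops to a single bond, and C9-C1 drops to a single bond.

Now take each molecule in turn. In the nitrone, N8 has a formal positive charge and carries three groups: O4, which has a formal negative charge; the methylene carbon C6, joined by a double bond; and an allyl group, joined by a single bond. The carbon-carbon double bond of the allyl group stands unchanged on the product side and has no labels. In the alkene, C1 is a methylene end with two hydrogens, doubly bonded to C9. C9 has no hydrogen and carries two cyano groups, and both stay on it as drawn.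

At the saddle point the reacting atoms N8, O4, C1, C9 and C6 form a ring of five atoms. What is new in the product is a saturated five-membered ring containing one nitrogen and one oxygen, and the formal charges are gone. C9 now bears four carbon neighbours, C1 now bears O4, and N8 keeps the allyl group.

Electronic energies in the gas phase, barriers from the complex of the two partners; both levels on geometries from B3LYP-D3(BJ)/def2-SVP. A complex of the two molecules lies 13.5 kcal/mol below them at B3LYP-D3(BJ)/def2-SVP, and the saddle point 6.2 kcal/mol below them: counted from the separated molecules the barrier would be negative, so the barriers here count from the complex. The depth of the complex is no sharp number here: in a double-zeta basis close partners borrow each other's basis functions, and that lowers both the complex and the transition state by a few kcal/mol against the separated molecules. This step's barrier is 7.3 kcal/mol at B3LYP-D3(BJ)/def2-SVP and 9.3 kcal/mol at B3LYP-D3(BJ)/def2-TZVP: it moves by +2.0 kcal/mol. The 386 steps of its class computed alike show +2.5 kcal/mol in the median for that change, eight of ten between +1.7 kcal/mol and +3.1 kcal/mol: this step lies inside that span. Add the class's median to a barrier at B3LYP-D3(BJ)/def2-SVP: in eight of ten or more of these steps the sum lay within 0.8 kcal/mol of the barrier at B3LYP-D3(BJ)/def2-TZVP; on a next step of the class allow for as much. On this step itself 7.3 kcal/mol with the median added gives 9.8 kcal/mol, 0.5 kcal/mol from the 9.3 kcal/mol at B3LYP-D3(BJ)/def2-TZVP: within that allowance; taken as it is, the barrier at B3LYP-D3(BJ)/def2-SVP misses that at B3LYP-D3(BJ)/def2-TZVP by 2.0 kcal/mol; this step is one of the 386 steps counted.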